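Bonds to make and break first, straight off the drawn reaction: `COc1ccc([C:5]2=[CH:3][C:4](=O)[C@@H:1]2F)cc1>>COc1ccc(/[C:5]([CH:3]=[C:4]=O)=[CH:1]/F)cc1`. C4-C1 breaks. C4-C3 rises to a double bond, C5-C1 rises to a double bond, and C3-C5 drops to a single bond. That makes one bond lost outright and three bonds changing order, with no link appearing between atoms that were apart. The atoms are identical on both sides, so this is an isomerisation.

Now the reactant, slowly, for later me. It is a cyclobutenone, a four-membered ring holding one carbon-carbon double bond and one ketone carbon. Walking round it: C1 carries the fluorine and one hydrogen and is the drawn stereocentre. C4 is the carbonyl carbon, bonded to C1 and C3. C3 carries one hydrogen. C5 carries the para-methoxyphenyl group and is bonded to C3 and C1. The ring double bond is C3-C5, so C1 is the one saturated ring carbon.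

Two arrows do the bookkeeping: the electron pair of C4-C1 goes into the C5-C1 link, and the second pair of C3-C5 goes into the C4-C3 link. The fluorine stays on C1, the aryl group on C5 and the oxygen on C4.

The product is an open chain, a vinylketene. C4 has two neighbours in it, C3 and the oxygen, with a double bond to each. C1 is no longer a stereocentre; it is an alkene carbon carrying fluorine and hydrogen. The product is drawn with a defined alkene geometry: across C5-C1 the fluorine stands opposite the aryl ring, on the side of C3.

The question now is how high the saddle point between ring and open chain stands. Each number in a solvent rests on single points at the gas-phase geometries, in electronic energy at B3LYP-D3(BJ)/def2-SVP, and is set against the gas phase; the barrier is counted from the minimum at the reactant end of the path; up to 0.5 kcal/mol counts as about the same. For this ring opening the calculation finds a barrier of 34.0 kcal/mol in the gas phase. For acetonitrile, the conductor-like model raises the barrier by 1.7 kcal/mol; SMD raises it by 2.2 kcal/mol. For toluene, the conductor-like model raises the barrier by 0.9 kcal/mol; SMD raises it by 1.6 kcal/mol. Acetonitrile leaves the barrier 0.8 kcal/mol above where toluene leaves it, both in the conductor-like model. By charge is meant the IAO charge. The labelled atoms are, as drawn, the fluorine-bearing C1, the ring carbon C3 with its hydrogen, the carbonyl carbon C4 and the aryl-bearing C5: C4-C1 breaks, C4-C3 rises to a double bond, C5-C1 rises to a double bond, and C3-C5 drops to a single bond. Signs aside, the labelled atoms bear about as much charge at the transition state as at the reactant end of the path. Take 100 steps computed alike whose labelled atoms bear about as much charge, signs aside, at the transition state: acetonitrile in the conductor-like model lowers the barrier in 51 of them, leaves it about the same in 33 and raises it in 16; this step is among the 16 with the higher barrier; in SMD acetonitrile raises this step's barrier.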